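`CC(C)(C)[N+:1](=[CH2:9])[O-:2].C[C:4]#[C:3]C=O`

Student: What happens, bond by bond, when this nitrone meets this alkyne?

Tutor: Let us start with the two bonds that have to be made, C9-C4 and O2-C3, in the step `CC(C)(C)[N+:1](=[CH2:9])[O-:2].C[C:4]#[C:3]C=O>>CC(C)(C)[N:1]1[CH2:9][C:4](C)=[C:3](C=O)[O:2]1`. The step drawn here, read from left to right, is a 1,3-dipolar cycloaddition of a nitrone to an alkyne.

Now take the bonds already present in the drawing. C9-N1 drops to a single bond, and C4-C3 drops to a double bond. N1-O2 is drawn single on both sides. The drawing shows no bond breaking outright.

Next, read the two partners atom by atom. In `CC(C)(C)[N+:1](=[CH2:9])[O-:2]`, N1 carries the tert-butyl group, the methylene end C9 and the oxygen O2. N1 bears a positive formal charge and O2 a negative one. In `C[C:4]#[C:3]C=O`, C4 and C3 are the two alkyne carbons: C4 carries a methyl group and C3 carries the aldehyde group. The product `C[C:4]1=[C:3](C=O)[O:2][N:1](C(C)(C)C)[CH2:9]1` is drawn with a five-membered ring. That ring runs from N1 through C9, C4, C3 and O2 and back to N1. Three of its atoms, C9, N1 and O2, come from the nitrone, and two, C4 and C3, come from the alkyne. The tert-butyl group stays on N1, the methyl group on C4 and the aldehyde group on C3.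

Now we walk along the path from the reactant end. Unless something else is named, barriers are counted from the complex of the two partners and given in electronic energy, in the gas phase, at B3LYP-D3(BJ)/def2-SVP. Bond orders are Wiberg bond orders in the IAO basis.

Watch the pairs C9-C4 and O2-C3 as we go. At 25% of the stretch of the path in which the bonds change, the electronic energy at B3LYP-D3(BJ)/def2-SVP in the gas phase is 12.0 kcal/mol above the complex of the two partners, with C9-C4 at 2.09 Å (bond order 0.35), O2-C3 at 2.41 Å (0.16).

Where does the transition state lie? 30% of the stretch of the path in which the bonds change lies before the transition state.

Which of the two new bonds has come further there? At the transition state, C9-C4 is further along than O2-C3.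

How far have the two bonds changed at that point? The two forming bonds have made 31% of their change in bond order at the transition state, on average: by that measure (under 40% early, over 60% late) it is early; where it lies on the way, in per cent of the stretch, is another measure.

How high is the transition state? The calculation arrives at a 12.5 kcal/mol barrier in electronic energy above the complex of the two partners at B3LYP-D3(BJ)/def2-SVP in the gas phase. Beside that figure stands a 16.8 kcal/mol barrier in electronic energy above the complex of the two partners at ωB97M-V/def2-TZVP//B3LYP-D3(BJ)/def2-SVP in the gas phase.

Do the two new bonds change together, or one after the other? Along the path O2-C3 lags behind C9-C4. C9-C4 is half changed at 33% of the stretch of the path in which the bonds change, and O2-C3 is half changed at 66% of that stretch.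

Now look at O2-C3 and C9-C4 again. At 74% of the stretch of the path in which the bonds change, the electronic energy at B3LYP-D3(BJ)/def2-SVP in the gas phase is 3.7 kcal/mol below the complex of the two partners, with C9-C4 at 1.57 Å (bond order 0.91), O2-C3 at 1.80 Å (0.66). The path goes on beyond the point at 74% of that stretch: the energy there is still 36.0 kcal/mol above the minimum at the product end of the path. For the whole step, the calculation gives a -39.7 kcal/mol reaction energy in electronic energy between the minima at the two ends of the path at B3LYP-D3(BJ)/def2-SVP in the gas phase.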